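Look at the step as drawn: `COc1ccc([C:1]2=[CH:2][C@H:9](C)[S:6](=O)(=O)[CH2:5]2)cc1>>COc1ccc([C:1](/[CH:2]=[CH:9]\C)=[CH2:5])cc1.O=[S:6]=O`. What sits on the reacting atoms? C1 carries a benzene ring with a methoxy group, and a drawn double bond joins it to C2, a ring carbon with one hydrogen. C9 carries a methyl group. C5 is a methylene, and S6, between C5 and C9, bears two oxygens. The ring of the reactant has five atoms.

Which bonds change? C9-S6 breaks, and C5-S6 breaks. The sulfur leaves with its two oxygens. C2-C1 drops to a single bond, C9-C2 rises to a double bond, and C1-C5 rises to a double bond. As drawn, from left to right, this step is a cheletropic loss of sulfur dioxide from a 3-sulfolene to a diene.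

What is open? How high is the climb to the saddle point, and what do you mean when you say "the barrier"? One saddle point can carry several correct numbers, so let us go through them. Energies are given in electronic energy at ωB97M-V/def2-TZVP//B3LYP-D3(BJ)/def2-SVP in the gas phase, unless something else is named, and a barrier is counted from the reactant at its lowest located minimum.

Where do we start? With the bare electronic energy. For this saddle point the calculation arrives at a barrier in electronic energy above the reactant at its lowest located minimum at ωB97M-V/def2-TZVP//B3LYP-D3(BJ)/def2-SVP in the gas phase that comes to 38.6 kcal/mol.

Now let the nuclei keep their zero-point motion. You then have a barrier in electronic energy with zero-point energy above the reactant at its lowest located minimum at ωB97M-V/def2-TZVP//B3LYP-D3(BJ)/def2-SVP in the gas phase that comes to 36.5 kcal/mol. Next come the thermal terms of the enthalpy. They bring you to a barrier in enthalpy above the reactant at its lowest located minimum at ωB97M-V/def2-TZVP//B3LYP-D3(BJ)/def2-SVP in the gas phase that comes to 36.9 kcal/mol.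

The free energy of activation is the free-energy gap between the saddle point and the reactant, the quantity on which a rate constant depends. Take it first with every vibration harmonic. The value is a barrier in free energy (harmonic, 1 atm) above the reactant at its lowest located minimum at ωB97M-V/def2-TZVP//B3LYP-D3(BJ)/def2-SVP in the gas phase that comes to 36.0 kcal/mol. What about the low modes? Give them their own treatment. That yields a barrier in free energy (low modes after Grimme, 1 atm) above the reactant at its lowest located minimum at ωB97M-V/def2-TZVP//B3LYP-D3(BJ)/def2-SVP in the gas phase that comes to 36.0 kcal/mol. And the standard state? Change that too. You arrive at a barrier in free energy (low modes after Grimme, 1 M) above the reactant at its lowest located minimum at ωB97M-V/def2-TZVP//B3LYP-D3(BJ)/def2-SVP in the gas phase that comes to 36.0 kcal/mol.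

From where is all this counted? One molecule goes in here, so there are no partners to separate. Up to now the zero has been the reactant at its lowest located minimum. The path, though, has a minimum of its own at its reactant end. Taking that minimum as the zero, you find a barrier in electronic energy above the minimum at the reactant end of the path at ωB97M-V/def2-TZVP//B3LYP-D3(BJ)/def2-SVP in the gas phase that comes to 38.2 kcal/mol.

Where does the step lead? It ends at the diene `C=C(/C=C\C)c1ccc(OC)cc1` and sulfur dioxide, `O=S=O`. The two ends of the path are separated by a 4.9 kcal/mol reaction energy in electronic energy between the minima at the two ends of the path at B3LYP-D3(BJ)/def2-SVP in the gas phase. The calculation also gives them a 17.3 kcal/mol reaction energy in electronic energy between the minima at the two ends of the path at ωB97M-V/def2-TZVP//B3LYP-D3(BJ)/def2-SVP in the gas phase.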